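In `COC(=O)[CH-:9][S@@+:2](C)[CH2:3][C:1](C(F)(F)C(F)(F)F)=[CH2:4]>>COC(=O)[C@H:9]([CH2:4][C:1](C(F)(F)C(F)(F)F)=[CH2:3])[S:2]C`, the bond to be made is C4-C9 and the bond to be broken is C3-S2. The step drawn here, read from left to right, is a [2,3]-sigmatropic rearrangement of an allylic sulfonium or ammonium ylide. The reactant is a neutral molecule with two formal charges on directly bonded atoms: S2 is positive and C9 is negative. S2 bears three carbon substituents, namely a methyl group, C9 and the methylene carbon C3, and it is drawn with a defined configuration. C9 bears one hydrogen and a methyl ester group, attached through the carbonyl carbon of the ester. C3 is bonded to C1, an alkene carbon that bears a pentafluoroethyl group and is joined by a double bond to the terminal methylene carbon C4. The product is an uncharged methyl ester that contains a sulfide sulfur. S2 has two bonds there, one to its methyl group and one to C9. C9 is a stereocentre in the product, with four different substituents: hydrogen, the ester group, S2 and C4. C4 is a methylene carbon that links C9 to C1. C4-C1 drops to a single bond, and C1-C3 rises to a double bond. C3 is the terminal methylene carbon of the alkene in the product.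

The energies are electronic, in the gas phase; by reaction energy is meant the difference between the reactant and the product, each at its lowest located minimum; one set of geometries, optimised at B3LYP-D3(BJ)/def2-SVP, serves both levels. At B3LYP-D3(BJ)/def2-SVP this step's reaction energy is -37.4 kcal/mol; at B3LYP-D3(BJ)/def2-TZVP it is -31.5 kcal/mol; the shift is +5.9 kcal/mol. Within the class, over 43 counted steps, the shift has its median at +5.6 kcal/mol; +1.6 kcal/mol to +6.2 kcal/mol holds eight of ten; this step, one of those counted, lies inside that span. On a further step of the class, the reaction energy at B3LYP-D3(BJ)/def2-TZVP is estimated as the one at B3LYP-D3(BJ)/def2-SVP plus 5.6 kcal/mol; the margin is 4.0 kcal/mol, as far as that span reaches from the median; the margin tells how well the one level can stand in for the other in this class, not how accurate either is. For this step the rule yields -37.4 kcal/mol plus 5.6 kcal/mol, that is -31.8 kcal/mol, where B3LYP-D3(BJ)/def2-TZVP gives -31.5 kcal/mol; the difference, 0.3 kcal/mol, is inside the margin.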